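Student: What happens, bond by bond, when the formyl hydrogen of this ester moves over to the carbonyl oxygen, and how high is the climb?

Tutor: Start with what the drawing shows. The reactant is `C[C@@H](O)CO[CH:1]=[O:5]`. C1 is the formyl carbon. It carries the hydrogen H1, it is double-bonded to the oxygen O5, and its third neighbour is the ester oxygen, which leads on to a methylene group, then to a stereocentre that bears a hydroxyl group and a methyl group. The product is `C[C@@H](O)C[O+]=[C-:1][OH:5]`. There the former H1 sits on O5, C1 has only two neighbours and is drawn with a negative formal charge, and the ester oxygen is drawn with a positive one. So C1-H1 breaks and O5-H1 forms. The reacting atoms C1, H1 and O5 make up a ring of three atoms at the transition state.

What would one expect from these structures alone? A forecaster who saw no number reasoned that both changing bonds share the one migrating hydrogen, so that the path should pass a single bridged transition state with no intermediate. It reasoned that the loss of one bond and the gain of the other are tied to the same motion of one atom, so neither should run clearly in front of the other. The forecaster argued that a strong bond to hydrogen has to be given up across a tight angle, and that the product with its divalent carbon should lie high above the ester. On the strength of that the forecaster expected a costly step and a transition state that would look like the product. The forecaster thought that the two oxygens next to C1 should soften the cost somewhat, and that the remote hydroxyl and methyl groups should take no part.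

Now walk along the path. Two conventions before anything else: the level is B3LYP-D3(BJ)/def2-SVP in the gas phase and the energies are given in electronic energy, unless something else is named; a barrier is counted from the minimum at the reactant end of the path. Also, the charges are IAO charges and the bond orders are of Wiberg's kind, in the IAO basis.

Look at where H1 stands between its two partners close to the top of the climb: at 29% of the stretch of the path in which the bonds change the electronic energy at B3LYP-D3(BJ)/def2-SVP in the gas phase is 81.2 kcal/mol above the minimum at the reactant end of the path, with O5-H1 at 1.25 Å (bond order 0.28), C1-H1 at 1.24 Å (0.57). As for the position of the summit itself, the transition state comes at 35% of the stretch of the path in which the bonds change. For the climb the calculation gives a barrier of 81.6 kcal/mol in electronic energy above the minimum at the reactant end of the path at B3LYP-D3(BJ)/def2-SVP in the gas phase. On the same geometries it gives a barrier of 79.2 kcal/mol in electronic energy above the minimum at the reactant end of the path at ωB97M-V/def2-TZVP//B3LYP-D3(BJ)/def2-SVP in the gas phase.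

Next, look at the product end of the stretch and ask what is left of the old bond to H1 and how the new one stands: at 95% of the stretch of the path in which the bonds change the electronic energy at B3LYP-D3(BJ)/def2-SVP in the gas phase is 57.0 kcal/mol above the minimum at the reactant end of the path, with O5-H1 at 0.98 Å (bond order 0.77), C1-H1 at 1.63 Å (0.06).

With the path walked, the expectations can be taken up one at a time. On the height of the climb, the blind forecast of 70.0 kcal/mol for the barrier in electronic energy above the minimum at the reactant end of the path at B3LYP-D3(BJ)/def2-SVP in the gas phase came out 11.6 kcal/mol too low. On where the summit lies, the blind forecast that the transition state would be late does not hold: judged by how far the bond changes have come, the transition state is central. On the course of the path, the forecast that the path would run in one stage holds: the path runs in one stage. On the sequence, the forecast that the two bonds would change together along the path is left without a verdict here.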